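The forecaster had before it the two drawn structures, the list of bonds that change, the level and the medium; it saw no geometry, no energy and no frequency. The reactant is `O=C[CH:3](O)[C-:4]=[NH2+:8]`, in which C4 carries a formal negative charge beside a formally positive N8, and in which C3 bears H3, a hydroxyl group and a formyl group. The product is `O=C/[C:3](O)=[CH:4]/[NH2:8]`. Reading one against the other, C3-H3 breaks and C4-H3 forms, and the three reacting atoms C3, C4 and H3 close a ring of three at the saddle point. As drawn, C3-C4 rises to a double bond and N8-C4 drops to a single bond.

The forecaster pictured the reactant as a singlet carbene at C4 that the amino nitrogen supports through its lone pair. It reasoned that this support should make the migration of a hydrogen to C4 harder. Against that, the forecaster held that the hydroxyl and formyl groups on C3 would stabilise the developing double bond and would help to release H3. The barrier was guessed by weighing these two influences against each other. For the geometry, the forecaster pictured a bridging hydrogen roughly midway between the two carbons. It expected the breaking bond to be stretched only in part and the forming bond to be still the longer of the two. The forecaster thought that the conjugated product would supply a strong driving force, and it judged that the transition state should nevertheless be called central.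

Geometry comes first in the calculation. The saddle point shows C4-H3 at 1.37 Å and C3-H3 at 1.33 Å at the transition state, and it carries a single imaginary frequency of 1228i cm-1. For reference, the hydrogen starts from a C3-H3 distance of 1.12 Å at the reactant end of the path and ends at a C4-H3 distance of 1.09 Å at the product end of the path. As to the course of the path, the path runs in one stage.

How far the electronic reorganisation has gone requires a definition: by bond order is meant the Wiberg bond order in the IAO basis, by charge the IAO charge, at B3LYP-D3(BJ)/def2-SVP. On that measure the calculation gives C4-H3 with a bond order of 0.40 at the transition state and C3-H3 with a bond order of 0.45. For the pair as a whole, the two forming and breaking bonds have made 45% of their change in bond order on average. The two skeletal bonds appear as C3-C4 with a bond order of 1.29 and N8-C4 with a bond order of 1.38.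

The energies need a convention as well: unless something else is named, an energy here is an electronic energy at ωB97M-V/def2-TZVP on geometries from B3LYP-D3(BJ)/def2-SVP in the gas phase, and a barrier is counted from the minimum at the reactant end of the path. The calculation gives a barrier of 30.6 kcal/mol in electronic energy above the minimum at the reactant end of the path at ωB97M-V/def2-TZVP//B3LYP-D3(BJ)/def2-SVP in the gas phase. For the step overall it gives a reaction energy of -38.1 kcal/mol in electronic energy between the minima at the two ends of the path at ωB97M-V/def2-TZVP//B3LYP-D3(BJ)/def2-SVP in the gas phase.

The verdicts can now be taken item by item. On the forming bond, the blind forecast of 1.40 Å for C4-H3 at the transition state came out 0.03 Å too long, which counts as a hit. On the breaking bond, the forecast of 1.31 Å for C3-H3 came out 0.02 Å too short, which counts as a hit. On the character of the saddle point, the blind forecast that the transition state would be central holds: this is a central transition state. On the height of the climb, the blind forecast of 26.0 kcal/mol for the barrier in electronic energy above the minimum at the reactant end of the path at ωB97M-V/def2-TZVP//B3LYP-D3(BJ)/def2-SVP in the gas phase came out 4.6 kcal/mol too low.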